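In the step `FC(F)(F)[C:3]([CH:5]=[CH2:6])=[CH2:9].C/[N:8]=[CH:2]/C1CC1>>C[N:8]1[CH2:6][CH:5]=[C:3](C(F)(F)F)[CH2:9][C@H:2]1C1CC1`, the diene carries a single substituent: the trifluoromethyl group on the inner carbon C3. The neighbour of C3, C9, is a methylene end of the diene; the other methylene end, C6, is attached to C5, which bears only hydrogen. On the partner, C2 carries a cyclopropyl group and one hydrogen, and N8 carries a methyl group. The step drawn here, read from left to right, is a hetero-Diels-Alder reaction of a diene with a heterodienophile.

Two bonds form: C9-C2 joins the methylene carbon beside the substituted C3 to the cyclopropyl-bearing carbon, and C6-N8 joins the other methylene carbon to the methyl-bearing nitrogen. These two new bonds close a six-membered ring in the product, in which C3 and C2 are linked through C9. C3-C5 rises to a double bond, while C9-C3, C5-C6 and C2-N8 each drop to a single bond.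

At the saddle point the reacting atoms form a ring of six atoms, and the transition state is endo, with cyclopropyl as the reference group. That saddle point and the minima on both sides were optimised at B3LYP-D3(BJ)/def2-SVP, and each further level in this discussion is a single point on those geometries. How high does the saddle point lie above the separated molecules? How much energy separates the two sides of the step? And how far do these two numbers differ when the same structures are taken to another basis set, or to another functional with its own basis set?

What follows is electronic energy at B3LYP-D3(BJ)/def2-SVP in the gas phase, with each barrier counted from the separated molecules, wherever nothing else is named. The calculation gives a barrier of 17.6 kcal/mol in electronic energy above the separated molecules at B3LYP-D3(BJ)/def2-SVP in the gas phase. The step as a whole comes with a reaction energy of -36.3 kcal/mol in electronic energy between the separate, relaxed molecules of the two sides at B3LYP-D3(BJ)/def2-SVP in the gas phase.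

Basis sets come next. The level B3LYP-D3(BJ)/def2-TZVP keeps the functional of the geometry's level and changes the basis set alone. Its single points on the same structures yield a barrier of 22.8 kcal/mol in electronic energy above the separated molecules at B3LYP-D3(BJ)/def2-TZVP//B3LYP-D3(BJ)/def2-SVP in the gas phase. For the step as a whole they give a reaction energy of -27.9 kcal/mol in electronic energy between the separate, relaxed molecules of the two sides at B3LYP-D3(BJ)/def2-TZVP//B3LYP-D3(BJ)/def2-SVP in the gas phase. Set against B3LYP-D3(BJ)/def2-SVP, B3LYP-D3(BJ)/def2-TZVP//B3LYP-D3(BJ)/def2-SVP raises the barrier, counted from the separated molecules, by 5.2 kcal/mol; both barriers are in electronic energy in the gas phase.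

The remaining level differs from the geometry's level in both functional and basis set. Its single points yield a barrier of 20.2 kcal/mol in electronic energy above the separated molecules at M06-2X/6-31G(d)//B3LYP-D3(BJ)/def2-SVP in the gas phase. For the step as a whole the figure is a reaction energy of -40.1 kcal/mol in electronic energy between the separate, relaxed molecules of the two sides at M06-2X/6-31G(d)//B3LYP-D3(BJ)/def2-SVP in the gas phase. Set against B3LYP-D3(BJ)/def2-SVP, M06-2X/6-31G(d)//B3LYP-D3(BJ)/def2-SVP raises the barrier, counted from the separated molecules, by 2.6 kcal/mol; both barriers are in electronic energy in the gas phase. Outside that comparison, ωB97M-V/def2-TZVP, which benchmarks usually find more accurate, gives this step a barrier of 24.1 kcal/mol and a reaction energy of -36.2 kcal/mol on the same geometries.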